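Five atoms make up the ring in which the bonds change, and the labelled reaction names them: `N#CC[N:7]=[N+:2]=[N-:5].CCOC(=O)[CH:1]=[C:3](C)C>>CCOC(=O)[C@H:1]1[N:7](CC#N)[N:2]=[N:5][C:3]1(C)C`. N7, N2 and N5 are the azide chain of `N#CC[N:7]=[N+:2]=[N-:5]`. N5 is its free end, N2 is its centre with the formal positive charge, and N7 carries the methylene that bears the cyano group. C1 and C3 are the double bond of `CCOC(=O)[CH:1]=[C:3](C)C`. C1 holds the ester group and one hydrogen, and C3 holds two methyl groups. The step drawn here, read from left to right, is a 1,3-dipolar cycloaddition of an azide to an alkene.

Reading across the arrow, two bonds form: N7-C1 and N5-C3. Each end of the azide chain thus meets one carbon of the double bond. C1-C3 drops to a single bond, and N7-N2 drops to a single bond as well. In the drawing of `CCOC(=O)[C@H:1]1[N:7](CC#N)[N:2]=[N:5][C:3]1(C)C` the five atoms stand in one ring, running C1, N7, N2, N5, C3. C3 now holds N5, C1 and its two methyl groups, and N7 keeps its methylene. The ester group and the cyano group stand outside the ring.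

Energies and bond orders come in from here on. The setting, unless another is named: electronic energy, B3LYP-D3(BJ)/def2-SVP, the gas phase, with a barrier measured from the complex of the two partners. The bond orders are of Wiberg's kind, in the IAO basis.

Where on the path does the transition state lie? The transition state lies at 44% of the stretch of the path in which the bonds change. The atoms to look at there are the two pairs that become bonded, N7 with C1 and N5 with C3: 44% into the stretch of the path in which the bonds change, the electronic energy at B3LYP-D3(BJ)/def2-SVP in the gas phase stands at 24.2 kcal/mol above the complex of the two partners; N7-C1 is 2.15 Å long (bond order 0.33), N5-C3 is 2.05 Å long (0.40). The carbonyl group on C1 is s-cis at the transition state: its oxygen stands on the same side of its bond to C1 as the double bond C1-C3.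

How high is the barrier? The calculation gives a barrier of 24.2 kcal/mol above the complex of the two partners, in electronic energy at B3LYP-D3(BJ)/def2-SVP in the gas phase. Beside it stands a barrier of 27.2 kcal/mol above the complex of the two partners, in electronic energy at ωB97M-V/def2-TZVP//B3LYP-D3(BJ)/def2-SVP in the gas phase.

How far have the bond changes come at the transition state? Judged by how far the bond changes have come at the transition state, 38% on average (under 40% early, over 60% late), the transition state is early; the per cent of the stretch says where it lies on the way, which is another measure. Along the path the bonds change in one stage.

What do the two new bonds look like in the descent from the transition state? The pairs to read again are N7 with C1 and N5 with C3: 96% into the stretch of the path in which the bonds change, the electronic energy at B3LYP-D3(BJ)/def2-SVP in the gas phase stands at 1.9 kcal/mol below the complex of the two partners; N7-C1 is 1.62 Å long (bond order 0.87), N5-C3 is 1.54 Å long (0.92).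

At 96% of that stretch the path is not yet at its end: the energy there lies 16.3 kcal/mol above the minimum at the product end of the path. Computed for the step is a -18.2 kcal/mol reaction energy between the minima at the two ends of the path, in electronic energy at B3LYP-D3(BJ)/def2-SVP in the gas phase.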